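Two bonds are at stake in `c1cc(oc1)C(=O)Nc1ccc(cc1)Nc1nc[n:2]c2n(ncc12)C.C[CH2:1][Br:6]>>[n+:2]1(c2c(c(Nc3ccc(cc3)NC(=O)c3occc3)nc1)cnn2C)[CH2:1]C.[Br-:6]`: N2-C1 forms and C1-Br6 breaks. The change drawn is an SN2 attack on an alkyl halide by the ring nitrogen of a pyridine-type heteroarene. Now read the structures with me. N2 is a ring nitrogen of the substrate, bonded to two ring carbons. C1 is the methylene carbon of the bromoethane, bonded to a methyl group and to Br6. In the product N2 carries the ethyl group and a positive formal charge, and Br6 stands alone as bromide with a negative charge.

So what do you quote when someone asks for the barrier of this one saddle point? Which kind of energy, and which zero? Let us fix a convention: the zero is the separate molecules, in gas-phase electronic energy, unless said otherwise. The neural network potential OrbMol v2 provided both geometries and energies. How high is the saddle point, then? This step has a barrier that comes to 30.9 kcal/mol above the isolated molecules, in electronic energy. The path was followed from one starting conformer.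

Now leave bare electronic energy behind. What comes next here? Free energy, with the low modes treated after Grimme. That treatment describes each vibration as something between an oscillator and a free rotor, and the softer the vibration, the closer it stands to the rotor. What happens to our number? Free energy (1 atm, 298 K, Grimme's treatment of low modes) in place of electronic energy lifts the barrier measured from the separate molecules by 13.9 kcal/mol. The step then has a barrier that comes to 44.8 kcal/mol above the separate molecules, in free energy.

Now the zero. Where do you place it? You have two partners, and you may count from them apart or from the pair held together in one minimum. How far apart do those two zeros lie? From the complex of both partners the electronic barrier is 3.3 kcal/mol higher than from the separate molecules. The step then has a barrier that comes to 34.2 kcal/mol above the two partners' complex, in electronic energy. Back in free energy, the same zero gives a barrier that comes to 36.7 kcal/mol above the complex of both partners, in free energy. The potential was built to copy ωB97M-V with def2-TZVPD.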